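I read a scheme like this from the left, and I stay at the left for a while. At the reactant end of the path no bond has started to change, and the molecule is a bicycle of eight ring atoms, `CO[C@@]1(C)C[C@:3]2(C)[N:2]=[N:5][C@H:7]1[N:1]=[N:9]2`. The whole step as drawn is `CO[C@@]1(C)C[C@:3]2(C)[N:2]=[N:5][C@H:7]1[N:1]=[N:9]2>>CO[C@@]1(C)C[C:3](C)=[N:2][N:5]=[CH:7]1.[N:1]#[N:9]`. As drawn, from left to right, this step is a retro-Diels-Alder loss of dinitrogen from the bicyclic adduct of an azine and an alkene.

Now the atoms. The two bridgehead carbons are C3 and C7, and three bridges of two atoms each run between them. One bridge is the nitrogen pair N2 and N5, joined by a double bond, with N2 on C3 and N5 on C7. The second is the nitrogen pair N9 and N1, also joined by a double bond, with N9 on C3 and N1 on C7. The third is all carbon: a methylene group on C3, bonded in turn to a carbon that carries a methoxy group and a methyl group and is itself bonded to C7. Any two bridges, with the two bridgeheads, make a six-membered ring.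

C3 carries a methyl group and has no hydrogen. C7 carries one hydrogen. The four nitrogens carry no substituents at all, and nothing in the drawing has a formal charge.

Two bonds break: C3-N9 and N1-C7. Each bridgehead keeps one nitrogen: C3 keeps N2, and C7 keeps N5. The pair N9 and N1 leaves as dinitrogen, `[N:1]#[N:9]`, and N9-N1 rises to a triple bond. In the bridge that stays, C3-N2 rises to a double bond, C7-N5 rises to a double bond, and N5-N2 drops to a single bond. What remains is `CO[C@]1(C)[CH:7]=[N:5][N:2]=[C:3](C)C1`, a six-membered ring of C3, N2, N5, C7, the carbon with the methoxy group, and the methylene group. C7 keeps its hydrogen and C3 its methyl group. The methoxy group and its neighbouring methyl group stay where they were, on the ring carbon next to C7, and the methylene group stays next to C3.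

How far have C3-N9 and N1-C7 come at the saddle point?

Counted from the minimum at the reactant end of the path, the energies are electronic, at B3LYP-D3(BJ)/def2-SVP in the gas phase; how far a bond has come is measured by the share made of its change in Wiberg bond order from end to end of the path. This step's barrier is 9.6 kcal/mol and its reaction energy -35.2 kcal/mol. The saddle point has C3-N9 at 1.84 Å (bond order 0.53) and N1-C7 at 1.78 Å (bond order 0.59). There the two breaking bonds have come 42% of their way on the mean; in its class, 376 steps computed alike, the median is 39% and eight of ten lie between 36% and 42%: this step lies at the upper edge of that span, within a point of its end. Up to a reaction energy of -35.3 kcal/mol, their median, these steps make up the more downhill half, with saddle points at a median of 38%; the other half at 39%: within a point of each other: in this class the two halves do not part; this step is of the less downhill half. Three classes, computed alike and ordered by their median reaction energies, each with that median and, behind it, the median of how far the bonds have come at its saddle points: this step's class, 376 steps: -35.3 kcal/mol, 39%; a cycloreversion of a primary ozonide to a carbonyl oxide and a carbonyl compound, 32 steps: -10.1 kcal/mol, 54%; a 1,3-silyl shift of an allylsilane, 181 steps: +4.2 kcal/mol, 51%. On a next step of this step's class allow for 3 points to either side of the class's median: eight of ten or more of its steps lie within that.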